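Here are two small molecules, and you have nothing but their structures. The forecaster thought at once of a four-centre exchange, with the carbonyl group slipping into a carbon-oxygen single bond. Before we follow that thought, fix the names: partner A is `[CH2:6]=[O:7]`, which bears C6 and O7, and partner B is `[H]/N=[C:5](/C)[OH:1]`, which bears O1 and C5. As drawn, C6-O1 forms, C5-O7 forms and C5-O1 breaks, and the product is `[H]/N=[C:5](/C)[O:7][CH2:6][OH:1]`. The hydrogen on O1 stays on O1, and the reacting atoms C5, O1, C6 and O7 make up a ring of four atoms at the transition state.

How high would the climb be? The forecaster reasoned that no proton moves, so that no cheap relay through a hydrogen shift should be open. It reasoned that a neutral carbonyl oxygen would be a poor nucleophile toward C5. The forecaster thought that O1 would have to attack C6 while still partly tied to C5. The nitrogen lone pair and the methyl group were expected to ease the departure of O1 from C5 somewhat. Even so, the forecaster expected a heavy intrinsic penalty from forced in-plane overlap in so small a ring, and the barrier was guessed on that reasoning.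

And the geometry? The forecaster pictured O1 bridging C5 and C6 with both contacts stretched. C5-O7 was expected to stay long, since the carbonyl oxygen should commit reluctantly. C6-O1 was expected to be somewhat shorter, since the hydroxyl oxygen should attack the carbonyl carbon more readily. With all partial bonds only moderately stretched, the forecaster judged that the transition state would lie midway along the path.

Now to the calculation, starting with the bond from the hydroxyl oxygen to the carbonyl carbon. The optimised saddle point has C6-O1 measuring 1.63 Å at the transition state. For this contact, the forecast of 1.85 Å for C6-O1 is 0.22 Å longer than the calculated value. What about the other new bond? The same structure shows C5-O7 measuring 2.07 Å. The forecast of 2.00 Å for C5-O7 is 0.07 Å shorter than the calculated value and counts as a hit. The breaking bond appears there as C5-O1 measuring 1.84 Å.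

How far have the bonds come? A word on definitions is needed: charges are IAO charges and bond orders are Wiberg bond orders in the IAO basis. Counted that way, C6-O1 stands at 63% of its change in bond order at the transition state, while C5-O7 stands at 25% of its change in bond order. For the breaking bond, C5-O1 stands at 58% of its change in bond order. Over the set, the three forming and breaking bonds have made 49% of their change in bond order on average. On where the saddle point lies: the blind forecast that the transition state would be central holds: the transition state is central.

That leaves the energy, and you need the convention: the level is B3LYP-D3(BJ)/def2-SVP in the gas phase and the energies are given in electronic energy, unless something else is named; a barrier is counted from the complex of the two partners. The computed climb is a barrier in electronic energy above the complex of the two partners at B3LYP-D3(BJ)/def2-SVP in the gas phase that comes to 55.7 kcal/mol. As to the height, the blind forecast of 40.0 kcal/mol for the barrier in electronic energy above the complex of the two partners at B3LYP-D3(BJ)/def2-SVP in the gas phase lies 15.7 kcal/mol under the calculated value.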